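What sits at the reacting atoms of `C[N:8](C)[C@H:9](N)/[CH:2]=[N:4]\O>>C[N:8](C)[C@@H:2]1[N:4](O)[C@H:9]1N`? C9 carries a dimethylamino group, attached through N8, an amino group and one hydrogen, and its fourth bond goes to C2. C2 is the carbon of an oxime: it bears one hydrogen and is doubly bonded to N4, and N4 carries a hydroxyl group. The reactant is open-chained, bears no formal charge and has one stereocentre drawn, at C9. This step turns that one molecule into an isomer. By its class are meant the steps of two public data sets, computed anew, that share its pattern of bonds formed, broken and changed in order between the same elements.

Which bonds change? The dimethylamino group moves from one carbon to its neighbour: C9-N8 breaks and N8-C2 forms. N8 has three bonds to carbon on both sides of the arrow, and its two methyl groups stay in place. The carbon that gives up N8 takes up the oxime nitrogen: C9-N4 forms. C2-N4 drops to a single bond. Two bonds form and one breaks in the same step, and the single bond between the two carbons stands on neither list.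

What is new in the product? It holds a three-membered ring of C2, N4 and C9, an aziridine with the hydroxyl group on its nitrogen. C2 now bears the dimethylamino group and C9 the amino group, each with its hydrogen. Two stereocentres are drawn, at C2 and C9, and there is still no formal charge.

What shape do the reacting atoms take on the way? In the calculation, N8, C2, C9 and N4 form a ring of four atoms at the saddle point.

Both barriers are electronic energies in the gas phase, counted from the minimum at the reactant end of the path, on geometries from B3LYP-D3(BJ)/def2-SVP. 67.2 kcal/mol at M06-2X/def2-TZVP, 66.2 kcal/mol at ωB97M-V/def2-TZVP: this step's barrier moves by -1.0 kcal/mol between the two. That move has a median of -0.8 kcal/mol in its class (101 steps computed alike) and runs from -1.9 kcal/mol to +0.4 kcal/mol in eight of ten: this step lies inside that span. What to allow for on a next step of this class computed alike: 1.2 kcal/mol around the barrier at M06-2X/def2-TZVP with the class's median added, as in eight of ten or more of these steps. For this step the sum is 66.4 kcal/mol and the barrier at ωB97M-V/def2-TZVP 66.2 kcal/mol: 0.2 kcal/mol apart, within the allowance; taken as it is, the barrier at M06-2X/def2-TZVP misses that at ωB97M-V/def2-TZVP by 1.0 kcal/mol; this step is one of the 101 steps counted.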